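`C[C:5](C)([C:9]#[CH:4])[O:6][S@@:7](=O)Cc1ccccc1`

Five atoms, C4, C9, C5, O6 and S7, make up the ring in which the bonds change in `C[C:5](C)([C:9]#[CH:4])[O:6][S@@:7](=O)Cc1ccccc1>>C[C:5](C)=[C:9]=[CH:4][S:7](=O)(Cc1ccccc1)=[O:6]`. The step drawn here, read from left to right, is a [2,3] rearrangement of a propargyl sulfinate to an allenyl sulfone. On the left, C5 carries two methyl groups, O6 and the alkyne carbon C9, and the terminal carbon C4 bears a hydrogen. S7 holds O6, a second oxygen and a methylene group with a phenyl ring. One bond forms, C4-S7, and one breaks, C5-O6. On the right, C9-C5 and O6-S7 are drawn double, and C4-C9, drawn triple on the left, is drawn double as well. The terminal alkyne carbon thus ends up on sulfur, while the oxygen leaves the carbon with the two methyl groups and stays on sulfur. Several questions are open. Does an intermediate lie between the two ends? Which of the two bonds moves sooner? What happens to the charge on the departing oxygen?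

By bond order is meant the Wiberg bond order in the IAO basis, by charge the IAO charge, at B3LYP-D3(BJ)/def2-SVP. The reactant has C5-O6 measuring 1.45 Å at the reactant end of the path, and the product has C4-S7 measuring 1.80 Å at the product end of the path. The optimised saddle point has C4-S7 at 2.44 Å and C5-O6 at 1.96 Å at the transition state. Its bond orders are C4-S7 with a bond order of 0.24 and C5-O6 with a bond order of 0.40. How far has each bond come? C4-S7 stands at 32% of its change in bond order, and C5-O6 stands at 56% of its change in bond order. As for the sequence, along the path C5-O6 changes before C4-S7. Along the path the bonds change in one stage, and the transition state is central.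

Now the charges on the oxygen and the sulfur it stays bonded to. The calculation places -0.58 e on O6 at the reactant end of the path and -0.75 e on O6 at the transition state. For the sulfur, the corresponding values are 1.22 e on S7 at the reactant end of the path and 1.43 e on S7 at the transition state.

How high is the climb to this saddle point? The setting, unless another is named: electronic energy, ωB97M-V/def2-TZVP//B3LYP-D3(BJ)/def2-SVP, the gas phase, with a barrier measured from the reactant at its lowest located minimum. The computed value is a 30.8 kcal/mol barrier at ωB97M-V/def2-TZVP//B3LYP-D3(BJ)/def2-SVP in the gas phase, in electronic energy, above the reactant at its lowest located minimum. Where does the step end? The path closes with a reaction energy of -14.4 kcal/mol at ωB97M-V/def2-TZVP//B3LYP-D3(BJ)/def2-SVP in the gas phase, in electronic energy, between the reactant and the product, each at its lowest located minimum.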